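`Clc1cccc([N:6]=[N+:3]=[N-:8])c1.C1[CH:2]=[CH:9]1`

N6-C2 and N8-C9 are the two bonds that form in this reaction, and no bond breaks. In the same step, N6-N3 drops to a single bond, and C2-C9 drops to a single bond. The whole change is written `Clc1cccc([N:6]=[N+:3]=[N-:8])c1.C1[CH:2]=[CH:9]1>>Clc1cccc([N:6]2[N:3]=[N:8][C@H:9]3C[C@@H:2]23)c1`. One reactant is an aryl azide, `Clc1cccc([N:6]=[N+:3]=[N-:8])c1`: a benzene ring carries a chlorine atom and a chain of three nitrogen atoms, with one ring carbon between these two substituents. N6 is bonded to the benzene ring. N3 stands in the middle of the chain with a formal positive charge, and N8 is the terminal atom with a formal negative charge. The other reactant is cyclopropene, `C1[CH:2]=[CH:9]1`, a three-membered ring of C2, C9 and one unlabelled methylene carbon. C2 and C9 are joined by the ring's double bond, and each bears one hydrogen atom. The methylene group is the neighbour of both, and neither of these two carbons carries a substituent. Among the nitrogen atoms, N6 bears the aryl group, whereas N8 bears none. The product, `Clc1cccc([N:6]2[N:3]=[N:8][C@H:9]3C[C@H:2]32)c1`, is a bicyclic molecule with no formal charges. Its five-membered ring runs through N6, N3, N8, C9 and C2, with a double bond drawn between N3 and N8. The three-membered ring remains, and it shares C2 and C9 with the new ring. The aryl group stays on N6, now a ring nitrogen, and the chlorine atom keeps its place on the benzene ring. The methylene group bridges C2 and C9, each of which keeps its hydrogen atom and is drawn as a stereocentre.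

As drawn, this reaction is a 1,3-dipolar cycloaddition of an azide to an alkene; a card of that class is counted over 52 such reactions that we have computed ourselves, each with a path that joins its two ends; all of them pair an azide with a cyclopropene. The level is ωB97M-V/def2-TZVP//B3LYP-D3(BJ)/def2-SVP in the gas phase, the energies are electronic, and a barrier counts from the separated molecules. The card's barriers have a median of 14.8 kcal/mol; eight of ten lie between 13.7 kcal/mol and 15.8 kcal/mol. Tried on its own members, each left out in turn, the median of the others misses the calculated barrier by 0.9 kcal/mol on the mean; 90% of these estimates lie within two kcal/mol. For this reaction the estimate, the median of the other members, is 14.8 kcal/mol. Calculated, the barrier is 14.3 kcal/mol. Among the card's barriers this one lies inside the span that holds eight of ten. At 0.5 kcal/mol too high, the estimate's miss is about as large as the card's mean error of 0.9 kcal/mol. At the saddle point, N6-C2: between 2.21 Å and 2.31 Å in eight of ten of the card's reactions, 2.25 Å by the card's estimate, 2.25 Å in the calculation; N8-C9: between 2.19 Å and 2.26 Å in eight of ten of the card's reactions, 2.23 Å by the card's estimate, 2.23 Å in the calculation. As judged by how far its bonds have changed, the saddle point is early.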